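The methoxycarbonyl member, then the 2-chlorophenyl member: `COC(=O)[C:1]1=[CH:2][CH:7]=[CH:4][CH2:6][S:3]1>>COC(=O)[C:1](/[CH:2]=[CH:7]\[CH:4]=[CH2:6])=[S:3]` and `Clc1ccccc1[C:1]1=[CH:2][CH:7]=[CH:4][CH2:6][S:3]1>>Clc1ccccc1[C:1](/[CH:2]=[CH:7]\[CH:4]=[CH2:6])=[S:3]`.

Taken from left to right as drawn, the one reaction is a six-electron ring opening of a 2H-thiopyran, in which the bond from sulfur to the saturated ring carbon breaks, to an open-chain thiocarbonyl compound with a cis middle double bond and so is the other.

One change between the two structures: the group on C1, a methoxycarbonyl group in the methoxycarbonyl member and a 2-chlorophenyl group in the 2-chlorophenyl member. Left-hand side of each reaction: a six-membered ring of S3, C1, C2, C7, C4 and C6, with S3 bonded to C1 and C6. Right-hand side: an open chain with S3 at one end and the methylene carbon C6 at the other. The bond changes are the same for both members. S3-C6 breaks. S3-C1 rises to a double bond. C7-C2 rises to a double bond. C6-C4 rises to a double bond. C4-C7 drops to a single bond. C2-C1 drops to a single bond. Now the group. It stands directly on C1 on both sides, and C1 is an atom whose bonds change. In the methoxycarbonyl member, the carbonyl carbon of the ester group is the atom bonded to C1. In the 2-chlorophenyl member, a benzene ring carbon is bonded to C1, and the chlorine stands on the neighbouring ring carbon, one atom further off.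

The four reaction energies are electronic energies, computed for the gas phase; either member's reaction energy is a difference between the reactant and the product, each at its lowest located minimum: right-hand side less left-hand side; lower means further towards the negative; at 1.0 kcal/mol or less apart, two reaction energies are too close to call; at neither level is a structure relaxed again: reactants and products stand as optimised at B3LYP-D3(BJ)/def2-SVP.

At B3LYP-D3(BJ)/def2-SVP the reaction energy of the methoxycarbonyl member is 19.2 kcal/mol and that of the 2-chlorophenyl member 14.6 kcal/mol; the 2-chlorophenyl member's reaction energy is the lower of the two, by 4.6 kcal/mol.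

The reaction energies at B3LYP-D3(BJ)/def2-TZVP are 19.9 kcal/mol (the methoxycarbonyl member) and 14.0 kcal/mol (the 2-chlorophenyl member); the difference comes to 5.9 kcal/mol, and the lower value belongs to the 2-chlorophenyl member.

Run the 2-chlorophenyl member's reaction forwards and the methoxycarbonyl member's backwards, on paper: the energy of that exchange is the 2-chlorophenyl member's reaction energy less the methoxycarbonyl member's.

The methoxycarbonyl member's reaction energy shifts by +0.7 kcal/mol between B3LYP-D3(BJ)/def2-SVP and B3LYP-D3(BJ)/def2-TZVP; the 2-chlorophenyl member's shifts by -0.6 kcal/mol; the difference was -4.6 kcal/mol and becomes -5.9 kcal/mol: a change of 1.3 kcal/mol.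

From 242 reactions of this class 263 pairs were formed and counted: 0.4 kcal/mol is the median size of a difference's change, 0.6 kcal/mol that of a reaction energy's shift; in eight pairs out of ten the change is 0.7 kcal/mol or less; ranking is possible at B3LYP-D3(BJ)/def2-SVP for 222 pairs: at B3LYP-D3(BJ)/def2-TZVP the ranking comes out the same in 216, opposite in none, too close to call in 6; this pair is part of that count.

If a further pair from the class is to be judged, the difference at B3LYP-D3(BJ)/def2-TZVP can be put equal to the one at B3LYP-D3(BJ)/def2-SVP, a rule that is off by 0.7 kcal/mol or less eight times out of ten; of the 222 ranked pairs the ranking survives in 216; one reaction energy alone shifts by 0.6 kcal/mol in the median, more than the 0.4 kcal/mol of a difference but short of double; whether either level is right in itself, these counts do not say.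

Carried over unchanged, this pair's difference would be off by 1.3 kcal/mol, outside the 0.7 kcal/mol allowed; and the 2-chlorophenyl member keeps the lower reaction energy from B3LYP-D3(BJ)/def2-SVP to B3LYP-D3(BJ)/def2-TZVP.

How often such an estimate holds was counted on some computed cases of the class; for further cases it may hold less often.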